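The aromatic ring sits directly on a reacting atom: in `Fc1ccc(/[CH:4]=[CH:2]/[O:9][CH2:6][CH:7]=[CH2:3])cc1`, C4 carries a para-fluorophenyl group and one hydrogen, and a double bond joins it to C2. The fluorine stands on the ring carbon para to the one bearing C4 and is itself no reacting atom. C2 carries one hydrogen and O9, and as drawn the aryl group and O9 stand trans across the double bond. O9 is an ether oxygen, and its other neighbour is C6, a methylene carbon. C6 is bonded to C7, which carries one hydrogen, and a double bond joins C7 to C3, the methylene carbon at the end of the chain. The reacting atoms therefore make up an open chain of six, with C4 and C3 at its two ends.

Those two ends meet: C4-C3 forms and O9-C6 breaks in the same step. Along the chain, C2-O9 rises to a double bond and C6-C7 rises to a double bond, while C4-C2 drops to a single bond and C7-C3 drops to a single bond. At the transition state the six atoms form a ring, and the shape of that ring is a boat.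

The product `[CH2:6]=[CH:7][CH2:3][C@H:4]([CH:2]=[O:9])c1ccc(F)cc1` is an aldehyde: C2 keeps its hydrogen and now forms the formyl group, with O9 as its oxygen. C4 keeps the para-fluorophenyl group and its hydrogen, and it bears the formyl group and the methylene carbon C3. C3 is bonded to C7, which keeps its hydrogen, and C6 is now the methylene end of the chain. C4 thus has four different substituents and is drawn as a stereocentre with one configuration.

As drawn, this reaction is a Claisen-type [3,3]-sigmatropic rearrangement of an allyl vinyl or allyl aryl ether, sulfide or amine; a card of that class is counted over 54 such reactions that we have computed ourselves, each with a path that joins its two ends; all of them are computed here along the path that passes through a boat-shaped saddle point, start from a 1-substituted allyl vinyl ether, and vary in the (E) group on the end carbon of the vinyl part. A barrier counts from the minimum at the reactant end of the path; all energies are electronic, at ωB97M-V/def2-TZVP//B3LYP-D3(BJ)/def2-SVP in the gas phase. The card's barriers have a median of 36.1 kcal/mol; eight of ten lie between 34.3 kcal/mol and 37.4 kcal/mol. As an estimate for a member left out, the median of the others has a mean absolute error of 0.9 kcal/mol; for 94% of the members it lies within two kcal/mol. Made without this reaction, the estimate is 36.1 kcal/mol. Computed for this reaction itself, the barrier is 35.7 kcal/mol. Against the card's middle eight tenths this barrier lies inside the span. The estimate is 0.4 kcal/mol too high; this miss is smaller than the card's mean error, 0.9 kcal/mol. At the saddle point, C4-C3: between 2.41 Å and 2.51 Å in eight of ten of the card's reactions, 2.45 Å by the card's estimate, 2.47 Å in the calculation; O9-C6: between 1.98 Å and 2.04 Å in eight of ten of the card's reactions, 2.01 Å by the card's estimate, 2.02 Å in the calculation. By how far its bonds have changed, this is a central transition state.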